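A forecaster saw only the structures of this step, the bonds that change, the level and the medium; it saw no number of the calculation. The step as drawn is `Fc1ccc(-[c:6]2ccc[c:1]([O:2][CH2:10][CH:7]=[CH2:4])[cH:9]2)cc1>>Fc1ccc([C:6]2=CC=C[C:1](=[O:2])[C@@H:9]2[CH2:4][CH:7]=[CH2:10])cc1`. The step drawn here, read from left to right, is a Claisen-type [3,3]-sigmatropic rearrangement of an allyl vinyl or allyl aryl ether, sulfide or amine.

On the left stands an ether. Its oxygen O2 links the benzene ring at C1 to an allyl chain, in which C10 is the methylene group on oxygen, C7 the central carbon and C4 the terminal methylene group of the double bond. The ring carbon C9 bears a hydrogen and lies between C1 and C6, and C6 bears the fluorophenyl group, with its fluorine para on the pendant ring. On the right, C9 holds the allyl chain through C4 and keeps its hydrogen, C1 is a ketone carbon, and the six-membered ring is drawn with two carbon-carbon double bonds. C9-C4 forms and O2-C10 breaks. C1-O2 rises to a double bond, C10-C7 rises to a double bond and C7-C4 drops to a single bond. Within the ring, C9-C1 and C6-C9 each drop to a single bond. At the transition state C1, O2, C10, C7, C4 and C9 make up a ring of six atoms in a boat shape, and C6-C9 lies outside it.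

The forecaster reasoned that loss of the benzene ring should make the step cost energy, and it expected a barrier above that of a simple aliphatic allyl vinyl ether. The forecaster argued that the boat shape should add to the barrier through eclipsing between the allyl fragment and the ring. The forecaster expected the aryl group on C6 to raise the barrier slightly. The remote fluorine should have only a weak electronic effect. From these terms the forecaster inferred a single figure for the barrier. The forecaster pictured a somewhat dissociative transition state in which O2-C10 would be stretched and C9-C4 would still be long. The forecaster guessed a figure for each of the two. The forecaster reasoned that bond breaking should be about as far along as bond forming with neither near completion. The forecaster judged the transition state central despite the energy cost of the step.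

Now the energies. The level is M06-2X/def2-TZVP//B3LYP-D3(BJ)/def2-SVP in the gas phase and the energies are given in electronic energy, unless something else is named; a barrier is counted from the minimum at the reactant end of the path. In the calculation, the barrier in electronic energy above the minimum at the reactant end of the path in the gas phase, always with the saddle point and the minima on both sides as optimised at B3LYP-D3(BJ)/def2-SVP, comes to 37.4 kcal/mol at B3LYP-D3(BJ)/def2-SVP, 35.4 kcal/mol at B3LYP-D3(BJ)/def2-TZVP, 43.0 kcal/mol at ωB97X-D/6-311+G(d,p), 44.4 kcal/mol at ωB97X-D/def2-TZVP and 46.1 kcal/mol at M06-2X/def2-TZVP. The blind forecast of 37.0 kcal/mol for the barrier in electronic energy above the minimum at the reactant end of the path at M06-2X/def2-TZVP//B3LYP-D3(BJ)/def2-SVP in the gas phase was 9.1 kcal/mol too low. Over the whole step the calculation has a reaction energy of 12.9 kcal/mol in electronic energy between the minima at the two ends of the path at M06-2X/def2-TZVP//B3LYP-D3(BJ)/def2-SVP in the gas phase.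

The geometry comes next. The breaking bond appears as O2-C10 measuring 1.42 Å at the reactant end of the path and then as O2-C10 measuring 2.18 Å at the transition state. The forecast of 2.20 Å for O2-C10 was 0.02 Å too long, which counts as a hit. For the forming bond the optimised structures have C9-C4 measuring 1.57 Å at the product end of the path and C9-C4 measuring 2.27 Å at the transition state. The forecast of 2.30 Å for C9-C4 was 0.03 Å too long, which counts as a hit.

For the state of the bonds, by bond order is meant the Wiberg bond order in the IAO basis, by charge the IAO charge, at B3LYP-D3(BJ)/def2-SVP. The optimised saddle point has C9-C4 with a bond order of 0.34 at the transition state and O2-C10 with a bond order of 0.26. Its other changing bonds in the chain and at the oxygen are C1-O2 with a bond order of 1.46, C10-C7 with a bond order of 1.53 and C7-C4 with a bond order of 1.43. Within the ring the calculation adds C9-C1 with a bond order of 1.18 and C6-C9 with a bond order of 1.24.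

The four atoms at the ends of the two main bonds carry charges. The oxygen has a charge of -0.33 e on O2 at the reactant end of the path and a charge of -0.46 e on O2 at the transition state. Its methylene partner has a charge of -0.04 e on C10 at the reactant end of the path and a charge of -0.16 e on C10 at the transition state. The allyl terminus has a charge of -0.29 e on C4 at the reactant end of the path and a charge of -0.20 e on C4 at the transition state. The receiving ring carbon has a charge of -0.21 e on C9 at the reactant end of the path and a charge of -0.17 e on C9 at the transition state.

What remains is the course of the path. Along the path the bonds change in one stage. Along the path O2-C10 changes before C9-C4. C9-C4 has made 37% of its change in bond order at the transition state, and O2-C10 has made 73% of its change in bond order. Bond breaking is thus further along than bond forming, whereas the forecaster had expected the two to be about equally advanced. The calculation also yields a synchronicity of 0.67 at the transition state. On average the two forming and breaking bonds stand at 55% of their change in bond order at the transition state. The blind forecast that the transition state would be central holds: this is a central transition state.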